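`O=[C:1]([N:9]=[N+:6]=[N-:5])[C:2]1(C2OCCO2)CCC1>>[N:5]#[N:6].O=[C:1]=[N:9][C:2]1(C2OCCO2)CCC1`

`O=[C:1]([N:9]=[N+:6]=[N-:5])[C:2]1(c2ccc(Cl)cc2)CCC1>>[N:5]#[N:6].O=[C:1]=[N:9][C:2]1(c2ccc(Cl)cc2)CCC1`

The two reactions shown share their class: either one, taken from left to right as drawn, is a Curtius rearrangement.

The 1,3-dioxolan-2-yl member and the 4-chlorophenyl member share one reacting core. On the left-hand side of each stands a single molecule, an acyl azide: the carbonyl carbon C1 carries its oxygen atom and is bonded to C2, a carbon of a cyclobutane ring, and to N9, the end of the azide chain N9-N6-N5. On the right-hand side stand two molecules. One is molecular nitrogen, built from N5 and N6. The other is an isocyanate, in which N9 links C2 to C1 and C1 carries the same oxygen atom. The right-hand side has one new bond, C2-N9, and two bonds of the left-hand side are gone, C2-C1 and N9-N6. C1-N9, single on the left, is double on the right; N6-N5, double on the left, is triple on the right. The group that differs is the substituent on C2. In the 1,3-dioxolan-2-yl member it is a saturated five-membered ring of three carbon and two oxygen atoms, attached through the carbon between the two oxygen atoms. In the 4-chlorophenyl member it is a benzene ring attached through one ring carbon, with a chlorine atom para to that point of attachment. On both sides of each reaction this group is bonded directly to C2, an atom whose bonds change.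

Reaction energies are ranked with their signs, the more negative being the lower, and not ranked at 1.0 kcal/mol or less apart; the same structures, those optimised in the gas phase, are used in both media; for both members the reaction energy is taken between the separate, relaxed molecules of the two sides, right-hand side less left-hand side; neither the kind of energy nor the level changes: each number is an electronic reaction energy at B3LYP-D3(BJ)/def2-SVP. For the reaction energy in the gas phase the calculation returns -48.7 kcal/mol for the 1,3-dioxolan-2-yl member and -43.4 kcal/mol for the 4-chlorophenyl member, so that the 1,3-dioxolan-2-yl member lies 5.3 kcal/mol lower. The 1,3-dioxolan-2-yl member has a reaction energy of -47.9 kcal/mol in a conductor-like polarizable continuum model of toluene, the 4-chlorophenyl member one of -43.1 kcal/mol: a difference of 4.8 kcal/mol, and the 1,3-dioxolan-2-yl member lies lower. The difference, the 4-chlorophenyl member's reaction energy less the 1,3-dioxolan-2-yl member's, is what a formal exchange would cost or give: the 4-chlorophenyl member's reaction forwards together with the 1,3-dioxolan-2-yl member's backwards. Putting the conductor-like model of toluene in place of the gas phase shifts the 1,3-dioxolan-2-yl member's reaction energy by +0.8 kcal/mol and the 4-chlorophenyl member's by +0.3 kcal/mol; that takes the difference from +5.3 kcal/mol to +4.8 kcal/mol: a change of 0.5 kcal/mol. The count for this class covers 297 pairs built from 203 reactions: 0.2 kcal/mol is the median size of a difference's change, 0.3 kcal/mol that of a reaction energy's shift; in eight pairs out of ten the change is 0.5 kcal/mol or less; for the 148 pairs that can be ranked in the gas phase, the ranking in the conductor-like model of toluene is the same in 139, reversed in none and too close to call in 9; that count includes this pair. In the case of one more pair from this class, the difference in the gas phase serves as the estimate in the conductor-like model of toluene, to within 0.5 kcal/mol eight times out of ten; of the 148 ranked pairs the ranking survives in 139; the 0.2 kcal/mol of a difference compares with 0.3 kcal/mol for a reaction energy on its own: larger, though not double; agreement between the two settings is counted; the accuracy of the continuum model is a separate matter. The rule, applied to this pair, misses by 0.5 kcal/mol, within the 0.5 kcal/mol allowed; the 1,3-dioxolan-2-yl member stays the lower member, in the gas phase and in the conductor-like model of toluene.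

How often such an estimate holds was counted on some computed cases of the class; for further cases it may hold less often.

For steps of this kind the more reliable ωB97M-V/def2-TZVP puts the gas-phase reaction energy about 9 kcal/mol lower than B3LYP-D3(BJ)/def2-SVP does.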